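`C[N:2]=[N+:6]=[N-:8].CC(=O)OCC[C:3]#[CH:9]>>CC(=O)OCC[c:3]1[n:2](C)[n:6][n:8][cH:9]1`

`CC[N:2]=[N+:6]=[N-:8].CC(=O)OCC[C:3]#[CH:9]>>CC[n:2]1[n:6][n:8][cH:9][c:3]1CCOC(C)=O`

The two reactions drawn here belong to one class: read from left to right, each is a 1,3-dipolar cycloaddition of an azide to an alkyne.

The methyl member and the ethyl member share one alkyne: `[CH:9]#[C:3]CCOC(C)=O`. It is a terminal alkyne, with C9 carrying the hydrogen at the end of the chain and C3 carrying two methylene groups that lead to the oxygen of an acetate ester. Each azide is a chain of three nitrogens: N2 carries the alkyl group, N6 in the middle has the formal plus charge, and N8 at the other end has the formal minus charge. Two new bonds form in both reactions, N2-C3 and N8-C9, and no bond is drawn as breaking. Every atom of both partners ends up in the product. The new bonds close a ring of five atoms: N2, N6, N8, C9 and C3. C3-C9, a triple bond in the alkyne, ends up as a ring bond. The one group that is changed stands on N2: methyl in the methyl member, ethyl in the ethyl member. It sits directly on an atom that takes on a new bond. The products are triazoles, with that group on N2, the ester chain on the neighbouring C3, and the hydrogen still on C9.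

Two barriers that lie 1.0 kcal/mol or less apart count as too close to call; the numbers compared are barriers at B3LYP-D3(BJ)/def2-SVP in the gas phase; the two barriers have the same kind of zero: the separated molecules; one set of geometries, from B3LYP-D3(BJ)/def2-SVP, serves both kinds of energy, and the harmonic frequencies come from there too; the zero-point-corrected energy is the electronic energy plus the zero-point energy of the harmonic vibrations. The methyl member's barrier stands at 10.8 kcal/mol and the ethyl member's at 12.0 kcal/mol in electronic energy: the two lie 1.2 kcal/mol apart, and the methyl member has the lower barrier. The methyl member comes to a barrier of 12.0 kcal/mol in the zero-point-corrected energy, the ethyl member to one of 12.8 kcal/mol: 0.8 kcal/mol apart, and so too close to call. The methyl member's barrier moves by +1.2 kcal/mol from electronic energy to the zero-point-corrected energy, the ethyl member's by +0.8 kcal/mol; the ethyl member's barrier less the methyl member's makes a gap of +1.2 kcal/mol before the change and of +0.8 kcal/mol after, a move of 0.4 kcal/mol. Across 420 counted pairs of 327 reactions in this class, 0.7 kcal/mol is the median size of a barrier's move and 0.1 kcal/mol that of a gap's; eight of ten gaps move by 0.2 kcal/mol or less; counted over the 226 pairs whose gap is called in electronic energy: the same order in the zero-point-corrected energy in 208, the other order in none, too close to call in 18; this pair is among those counted. As for a further pair of this class, the gap in electronic energy stands for the gap in the zero-point-corrected energy, give or take 0.2 kcal/mol in eight cases of ten; against a gap's 0.1 kcal/mol, a barrier's own median move is 0.7 kcal/mol: twice as much or more; what is counted is what the change of the kind of energy does to a pair's gap, not the error of the harmonic treatment. Here the gap moves by 0.4 kcal/mol, which is beyond the allowance of 0.2 kcal/mol; and the order that is called in electronic energy cannot be called in the zero-point-corrected energy.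

How often such an estimate holds was counted on some computed cases of the class; for further cases it may hold less often.

B3LYP-D3(BJ)/def2-SVP puts the electronic barriers too low: on the same geometries ωB97M-V/def2-TZVP gives 17.6 kcal/mol for the methyl member and 19.1 kcal/mol for the ethyl member.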